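In `C[CH:2]=[C:1]=O.C[C:9]1=[CH:5]C1>>C[C@H:2]1[C:1](=O)[C@H:5]2C[C@@:9]12C`, the bonds to be made are C2-C9 and C1-C5, and the double bonds C2-C1 and C5-C9 each drop to a single bond. The step drawn here, read from left to right, is a [2+2] cycloaddition of a ketene with an alkene to a cyclobutanone. The ketene `C[CH:2]=[C:1]=O` is a chain of C2, C1 and an oxygen atom joined by two double bonds, and C2 bears a methyl group and a hydrogen. The alkene `C[C:9]1=[CH:5]C1` is a three-membered ring of C9, C5 and a methylene carbon, with the double bond between C9 and C5; C9 bears a methyl group and C5 a hydrogen. In the product `C[C@H:2]1[C:1](=O)[C@H:5]2C[C@:9]21C`, C1 is the carbonyl carbon of a four-membered ring of C1, C2, C9 and C5. That ring shares the C5-C9 bond with the three-membered ring. C9 is bonded to four carbons, C5 to three carbons and a hydrogen, and C2, C5 and C9 are drawn as stereocentres. The geometries are those optimised in the gas phase, and a solvent model enters by single-point energies on them; the zero of every barrier is the separated molecules; one level serves throughout, B3LYP-D3(BJ)/def2-SVP, and the energies are electronic. This step's barrier is 10.6 kcal/mol in the gas phase and 8.9 kcal/mol in a conductor-like polarizable continuum model of toluene: the change of medium shifts the barrier by -1.7 kcal/mol. Taking the 79 counted steps of the class together, the same change of medium shifts the barrier by -1.7 kcal/mol in the median, and by -3.1 kcal/mol to -0.9 kcal/mol in eight of ten; this step is one of the counted; it lies within that span. Turning to a further step of this class, the barrier in the conductor-like model of toluene is estimated as the one in the gas phase less 1.7 kcal/mol; that estimate has a margin of 1.4 kcal/mol (so far does the span reach from its median); the margin tells how well the one medium's barrier can stand in for the other's, nothing on the continuum model's accuracy; with 1.4 kcal/mol of margin on 1.7 kcal/mol, eight cases of ten share the sign of the shift, while its size runs from -3.1 kcal/mol to -0.9 kcal/mol. Put to this step, the rule gives 10.6 kcal/mol less 1.7 kcal/mol, or 8.9 kcal/mol: to the tenth the barrier computed in the conductor-like model of toluene; had nothing been taken off, 1.7 kcal/mol would lie between the two.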